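Start with the groups around the reacting atoms. The diazo compound `CC[C:3](C)=[N+:8]=[N-:5]` carries a methyl and an ethyl group on C3, and C3 has no hydrogen. The alkyne `CCO[C:6]#[CH:4]` carries an ethoxy group on C6, joined through its oxygen, and one hydrogen on C4. The product as drawn is `CCO[C:6]1=[CH:4][C@@:3](C)(CC)[N:8]=[N:5]1`. The step drawn here, read from left to right, is a 1,3-dipolar cycloaddition of a diazo compound to an alkyne.

Note for later: the three-atom chain of the diazo compound runs C3, N8, N5, with N8 in the middle. N8 bears the formal positive charge and N5, at the end of the chain, bears the formal negative charge. C3 is double-bonded to N8. The two alkyne carbons, C4 and C6, share a triple bond, and C4 is the terminal carbon.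

Two bonds form, each joining an end of the chain to an end of the alkyne. C3-C4 forms: the carbon with the methyl and ethyl groups joins the carbon with the hydrogen. N5-C6 forms: the terminal nitrogen joins the carbon with the ethoxy group. C3-N8 drops to a single bond. C4-C6 drops from a triple to a double bond. N8 and N5 are drawn double-bonded on both sides of the arrow, and the two formal charges are gone from the product. No bond is lost outright: every pair of atoms joined in the reactants stays joined in the product. The methyl, ethyl and ethoxy groups take no part in any bond change.

New in the product is a five-membered ring of three carbons and two nitrogens. C3 is now a stereocentre carrying methyl, ethyl, N8 and C4, and C6 carries the ethoxy group beside N5.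

Barriers from the separated molecules, in electronic energy, in the gas phase, on geometries optimised at B3LYP-D3(BJ)/def2-SVP. This step's barrier is 13.5 kcal/mol at M06-2X/def2-TZVP and 11.9 kcal/mol at ωB97M-V/def2-TZVP: it moves by -1.6 kcal/mol. Its class, 226 steps computed alike, has a median of -1.9 kcal/mol for that change, with eight of ten from -2.4 kcal/mol to -1.4 kcal/mol: this step lies inside that span. The barrier at M06-2X/def2-TZVP with the class's median added came within 0.5 kcal/mol of the barrier at ωB97M-V/def2-TZVP in eight of ten or more of these steps: allow for as much on a next step of the class. For this step the sum is 11.6 kcal/mol and the barrier at ωB97M-V/def2-TZVP 11.9 kcal/mol: 0.3 kcal/mol apart, within the allowance.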